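Reactant as drawn, `C[N+:8]([BH3-:5])=[C:1](C1CC1)C1CC1`: C1 carries two cyclopropyl groups and has a double bond to N8, which also carries a methyl group and B5. N8 has a formal plus charge, B5 a formal minus charge, and B5 carries three hydrogens, H5 among them. C1 itself carries no hydrogen. Product as drawn: `C[N:8]([BH2:5])[CH:1](C1CC1)C1CC1`.

As drawn, from left to right, this step is a hydride shift from boron to carbon in the Lewis adduct of a borane and an imine. The step starts from the Lewis adduct of the borane and the imine, and the B-N bond stays; the saddle point and the path are computed here for that adduct alone, in the gas phase.

Between the named atoms, the B5-H5 bond breaks and H5 ends up on C1, where the H5-C1 bond forms. B5 and C1 are both attached to N8, so H5 passes between two neighbours of one atom. C1-N8 drops to a single bond. New in the product: C1 bears the former H5 beside its two cyclopropyl groups and has four neighbours, B5 is left with two hydrogens, and the formal charges on N8 and B5 are gone.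

One level throughout, B3LYP-D3(BJ)/def2-SVP, gas phase, geometries and harmonic frequencies included; in this class one molecule passes through the saddle point; each barrier is taken from the reactant at its lowest located minimum. Vibrations keep half a quantum each even at absolute zero: the zero-point energy; its change on the way to the saddle point goes into the barrier. The electronic barrier of this step, 24.1 kcal/mol, becomes 22.9 kcal/mol with zero-point energy: the correction amounts to -1.2 kcal/mol. -1.4 kcal/mol is the median correction over 108 of the class's steps, and -1.7 kcal/mol to -0.9 kcal/mol holds four in five of them; the step told here lies inside that range. To estimate a further step of this class, take 1.4 kcal/mol off its electronic barrier and expect to be within 0.5 kcal/mol, as for at least four in five counted steps. On this step the rule predicts 22.7 kcal/mol, the calculation finds 22.9 kcal/mol, 0.2 kcal/mol away, inside the margin.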